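Which bonds have to be made and broken between the labelled atoms of `CC[C:9](C(=[OH+])/[CH:4]=[CH:2]/CC)=[CH2:8]>>CC[C+:9]1C(O)=[CH:4][C@H:2](CC)[CH2:8]1`, and what barrier does this step carry?

As drawn, from left to right, this step is a Nazarov cyclisation.

One bond forms, C8-C2. C8-C9 drops to a single bond, and C4-C2 drops to a single bond. Both atom pairs stay linked, so the step breaks none of its bonds outright. The reactant is a protonated divinyl ketone, a cation whose oxygen bears one hydrogen and the formal positive charge. The carbon bonded to that oxygen links two vinyl arms, with C9 on one side and C4 on the other. In the first arm, C9 bears an ethyl group and is doubly bonded to C8, a methylene end with two hydrogens. In the second arm, C4 bears one hydrogen and is doubly bonded to C2, which bears one hydrogen and an ethyl group. This double bond is drawn trans, with the ethyl group on C2 opposite the oxygen-bearing carbon. C8 and C2 are the outer ends of a chain that runs through C9, the oxygen-bearing carbon and C4.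

The new C8-C2 bond closes a five-membered carbocycle in the product. C8 is now a ring methylene, and C2 is a stereocentre bearing one hydrogen and the ethyl group, drawn as one enantiomer. The formal positive charge stands on C9, which bears the other ethyl group. The oxygen-bearing carbon now has a hydroxy group and a drawn double bond to C4, which makes this part of the ring an enol.

Geometries from B3LYP-D3(BJ)/def2-SVP; on them electronic energies in the gas phase, barriers from the reactant at its lowest located minimum. 17.3 kcal/mol at M06-2X/def2-TZVP, 16.7 kcal/mol at ωB97M-V/def2-TZVP: this step's barrier moves by -0.6 kcal/mol between the two. For that change the class's median is -0.7 kcal/mol over 130 steps computed alike; eight of ten lie between -1.4 kcal/mol and -0.2 kcal/mol; this step lies inside that span. Add the class's median to a barrier at M06-2X/def2-TZVP: in eight of ten or more of these steps the sum lay within 0.7 kcal/mol of the barrier at ωB97M-V/def2-TZVP; on a next step of the class allow for as much. On this step itself 17.3 kcal/mol with the median added gives 16.6 kcal/mol, 0.1 kcal/mol from the 16.7 kcal/mol at ωB97M-V/def2-TZVP: within that allowance; taken as it is, the barrier at M06-2X/def2-TZVP misses that at ωB97M-V/def2-TZVP by 0.6 kcal/mol; this step is itself among the 130 steps counted.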